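Student: These two molecules end up joined in a new ring, but how do I work out what happens on the way there?

Tutor: Which of the two new bonds changes first along the path, the carbon-carbon bond or the carbon-oxygen bond? Start with the drawing: `Cl[C:2]#[N+:3][O-:8].c1coc([C:6]2=[CH:1]CCCC2)n1>>Cl[C:2]1=[N:3][O:8][C@:6]2(c3ncco3)CCCC[C@H:1]12`. The step drawn here, read from left to right, is a 1,3-dipolar cycloaddition of a nitrile oxide to an alkene. Partner A is `[O-:8][N+:3]#[C:2]Cl`, which bears C2, N3 and O8, and partner B is `[CH:1]1=[C:6](c2ncco2)CCCC1`, which bears C1 and C6.

Now read the structures. In partner A, C2 carries the chlorine and is triple-bonded to N3. N3 has a formal positive charge and carries O8, which has a formal negative charge. In partner B, C1 and C6 are the two ends of a double bond in a six-membered ring. C1 carries one hydrogen, and C6 also carries a five-membered ring holding oxygen and nitrogen.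

Two bonds form, C2-C1 and O8-C6, and a new ring closes through C2, N3, O8, C6 and C1. C1-C6 drops to a single bond, and C2-N3 drops to a double bond. The drawing leaves several questions open. How far has each new bond come at the transition state? Which partner gives electrons? How high is the barrier?

Take the geometry next. The optimised structure has lengths of 2.21 Å for C2-C1 and 2.55 Å for O8-C6 at the transition state. The finished ring has C2-C1 measuring 1.51 Å at the product end of the path and O8-C6 measuring 1.46 Å.

How far has each bond come in electronic terms? Charges are IAO charges and bond orders are Wiberg bond orders in the IAO basis, at B3LYP-D3(BJ)/def2-SVP. C2-C1 has made 28% of its change in bond order at the transition state, and O8-C6 has made 15% of its change in bond order. Here is the answer to the opening question: along the path C2-C1 changes before O8-C6. The saddle point is early, and along the path the bonds change in one stage. The saddle point has a single imaginary frequency of 384i cm-1. C2-C1 makes up 75% of the stretching of the two forming bonds in the imaginary mode.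

Now the electrons. Partner B has given up 0.07 e of charge at the transition state, and partner A has taken up 0.07 e of charge at the transition state.

What does it cost to bend each partner into shape? Energies need a convention here: energies are given in electronic energy with zero-point energy at ωB97M-V/def2-TZVP//B3LYP-D3(BJ)/def2-SVP in the gas phase and a barrier is counted from the separated molecules, unless something else is named. The electronic distortion energy of partner A at B3LYP-D3(BJ)/def2-SVP in the gas phase, 13.6 kcal/mol, is larger than that of partner B, 4.9 kcal/mol. Against that stands an electronic interaction energy of -14.8 kcal/mol between the two distorted partners at the transition state at B3LYP-D3(BJ)/def2-SVP in the gas phase.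

How high is the climb, then? The calculation gives a barrier of 10.1 kcal/mol at ωB97M-V/def2-TZVP//B3LYP-D3(BJ)/def2-SVP in the gas phase, in electronic energy with zero-point energy, above the separated molecules.

And where does the step end? It ends at a reaction energy of -53.0 kcal/mol at ωB97M-V/def2-TZVP//B3LYP-D3(BJ)/def2-SVP in the gas phase, in electronic energy with zero-point energy, between the separate, relaxed molecules of the two sides.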